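This case starts from a forecast made blind. What lay before the forecaster were the two drawn structures, the list of bonds that change, the level, the medium and the question put to it; every computed energy, length and charge stayed out of its view. The reaction as drawn is `C[CH:8](C(N)[C:9](O)=[O:2])[OH:4]>>C[C:8](C(N)[CH:9](O)[OH:2])=[O:4]`.

Read from left to right, the reactant `C[CH:8]([OH:4])C(N)[C:9](=[O:2])O` has a methyl group on C8, which also carries H8 and the hydroxyl group O4-H4. The next carbon bears the amino group and links C8 to C9, the carboxyl carbon, with its double bond to O2 and a hydroxyl group of its own. The product `C[C:8](=[O:4])C(N)[CH:9](O)[OH:2]` has a ketone at C8, and C9 now carries the former H8 and two hydroxyl groups. Two bonds form, C9-H8 and O2-H4, and two break, C8-H8 and O4-H4. C8-O4 rises to a double bond and C9-O2 drops to a single bond. H8 passes from C8 to C9, and H4 passes from O4 to O2. The atoms C8, H8, C9, O2, H4 and O4 make up a ring of six atoms at the transition state.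

The forecaster pictured H8 moving as a hydride and H4 moving as a proton within one cyclic arrangement. It reasoned that the alcohol carbon would be oxidised and the carboxyl carbon reduced with neither metal nor acid to help. The forecaster argued that a carboxyl carbon already bearing two oxygens would be reluctant to take a hydride. The forecaster expected the step to run uphill, with the product lying above the reactant. It judged that the loss of conjugation at the acid group would be the cost of that climb. The forecaster inferred a figure for the barrier from these points. The forecaster concluded that a product above the reactant should make the transition state late. The C8-H8 bond was expected to be stretched at that point, with H8 already close to C9. The proton shift between the oxygens was expected to be easier and to run ahead of the hydride, so O2-H4 should be close to formed by then.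

For the calculation, what follows is electronic energy at ωB97M-V/def2-TZVP on geometries from B3LYP-D3(BJ)/def2-SVP in the gas phase wherever nothing else is named, with each barrier counted from the minimum at the reactant end of the path. How high is the barrier? Keeping the structures of the saddle point and of the minima on both sides as B3LYP-D3(BJ)/def2-SVP gave them, the barrier in electronic energy above the minimum at the reactant end of the path in the gas phase is 63.5 kcal/mol at B3LYP-D3(BJ)/def2-SVP, 68.1 kcal/mol at M06-2X/def2-TZVP and 67.7 kcal/mol at ωB97M-V/def2-TZVP. The blind forecast of 49.0 kcal/mol for the barrier in electronic energy above the minimum at the reactant end of the path at ωB97M-V/def2-TZVP//B3LYP-D3(BJ)/def2-SVP in the gas phase came out 18.7 kcal/mol too low. The balance of the step comes to a reaction energy of 12.4 kcal/mol in electronic energy between the minima at the two ends of the path at ωB97M-V/def2-TZVP//B3LYP-D3(BJ)/def2-SVP in the gas phase.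

Next comes the geometry of the ring. The optimised structures hold C8-H8 at 1.11 Å at the reactant end of the path and C8-H8 at 1.58 Å at the transition state. The forecast of 1.40 Å for C8-H8 came out 0.18 Å too short. On the oxygen side, the geometry holds O2-H4 at 0.98 Å at the product end of the path and O2-H4 at 1.14 Å at the transition state. The forecast of 1.08 Å for O2-H4 came out 0.06 Å too short, which counts as a hit. The remaining two forming and breaking bonds of the ring appear with C9-H8 at 1.59 Å and O4-H4 at 1.31 Å.

The electronic structure of the saddle point can now be read bond by bond, and charges are IAO charges and bond orders are Wiberg bond orders in the IAO basis, at B3LYP-D3(BJ)/def2-SVP. The bond order of C8-H8 at the transition state, 0.39, and that of O4-H4, 0.35, are about the same. The bond order of C9-H8 at the transition state, 0.38, is smaller than that of O2-H4, 0.50. The two carbon-oxygen bonds of the ring show C8-O4 with a bond order of 1.41 at the transition state and C9-O2 with a bond order of 1.28.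

Charges on the ring atoms come next. The hydrogen that passes between the carbons has H8 with a charge of 0.09 e at the reactant end of the path and H8 with a charge of -0.10 e at the transition state. The hydrogen that passes between the oxygens has H4 with a charge of 0.34 e at the reactant end of the path and H4 with a charge of 0.34 e at the transition state. At the carbon that gives up H8, the calculation has C8 with a charge of 0.13 e at the reactant end of the path and C8 with a charge of 0.31 e at the transition state. At the carbon that receives it, the values are C9 with a charge of 0.50 e at the reactant end of the path and C9 with a charge of 0.44 e at the transition state.

The last question is how far each bond has come. C8-H8 stands at 58% of its change in bond order, and O4-H4 stands at 62% of its change in bond order. C9-H8 stands at 42% of its change in bond order, and O2-H4 stands at 61% of its change in bond order. The four forming and breaking bonds have made 56% of their change in bond order on average, and the calculation assigns a synchronicity of 0.92 at the transition state. The path has a single stage. As to where the saddle point stands on the path, the blind forecast that the transition state would be late does not hold: the saddle point is central.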